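Looking at `C1=[N:1][C@H:2]2[CH2:7][C@H:3]2O1`, the forecaster thought at once of a three-membered ring giving up one of its carbons. Let us follow that on the board. C2 is the cyclopropane carbon that carries the imine nitrogen N1. On the way to `C(O[CH:3]=[CH2:7])=[N+:1]=[CH-:2]`, C7-C2 breaks and C3-C2 breaks, so C2 leaves the small ring and stays attached to nitrogen alone, while C3 and C7 remain joined to each other as a vinyl group on oxygen.

The forecaster reasoned that C2 would be helped on its way out by merging into the pi system of its nitrogen neighbour. It reasoned that the step would still be costly, since two sigma bonds would be given up for one pi bond and a dipolar fragment of high energy. From that the forecaster expected a strongly uphill step and guessed its barrier accordingly.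

On geometry, the forecaster argued that the two breaking bonds should differ. It reasoned that the oxygen on C3 could donate a lone pair into the orbital developing there, whereas C7 would have no such help. The forecaster therefore expected C3-C2 to be stretched further at the saddle point than C7-C2. The forecaster inferred that the dipolar product should already be largely formed at the top, and so it guessed a late transition state.

Now we turn to what the calculation gives, geometry before energy. It starts from C7-C2 at 1.51 Å at the reactant end of the path and C3-C2 at 1.52 Å. At the saddle point it finds 2.38 Å for C7-C2 and 2.79 Å for C3-C2 at the transition state, with a single imaginary frequency of 269i cm-1. For the electronic side we need a convention: charges are IAO charges and bond orders are Wiberg bond orders in the IAO basis, at B3LYP-D3(BJ)/def2-SVP. The calculation gives C7-C2 with a bond order of 0.23 at the transition state and C3-C2 with a bond order of 0.09. The bonds that stay also respond, and we find N1-C2 with a bond order of 1.80 and C7-C3 with a bond order of 1.69. As for the course of events, the path runs in two stages through a single transition state, with no minimum between them, and along the path C7-C2 lags behind C3-C2.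

Then the question of height. Here too a convention comes in: barriers are counted from the minimum at the reactant end of the path; unless something else is named they are given in electronic energy, in the gas phase, at ωB97M-V/def2-TZVP//B3LYP-D3(BJ)/def2-SVP. The calculation gives a barrier of 57.6 kcal/mol in electronic energy above the minimum at the reactant end of the path at ωB97M-V/def2-TZVP//B3LYP-D3(BJ)/def2-SVP in the gas phase. For the step as a whole it gives a reaction energy of 53.6 kcal/mol in electronic energy between the minima at the two ends of the path at ωB97M-V/def2-TZVP//B3LYP-D3(BJ)/def2-SVP in the gas phase.

Now we go through the guesses one at a time. On the height: the blind forecast of 42.0 kcal/mol for the barrier in electronic energy above the minimum at the reactant end of the path at ωB97M-V/def2-TZVP//B3LYP-D3(BJ)/def2-SVP in the gas phase came out 15.6 kcal/mol too low. On the place of the saddle point along the path: the blind forecast that the transition state would be late holds: the saddle point is late. On the methylene side of the ring: the blind forecast of 1.95 Å for C7-C2 at the transition state came out 0.43 Å too short. On the oxygen-bearing side: the forecast of 2.30 Å for C3-C2 came out 0.49 Å too short.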